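A chain that bites its own tail: that is what the forecaster thought on seeing `N[C:9](N)=[CH:3][N:2]=[CH2:6]` next to `N[C:9]1(N)[CH2:6][N:2]=[CH:3]1`. I retrace that reasoning before I look at any number.

What do the drawings tell me? C9 carries two amino groups and is doubly bonded to C3. C3 is joined to N2. N2 is doubly bonded to the methylene carbon C6. In the product C9 and C6 are joined, so a ring of four atoms closes. C9-C6 forms. C9-C3 drops to a single bond. C3-N2 rises to a double bond. C6-N2 drops to a single bond.

Now the reasoning. The forecaster pictured a four-electron ring closure in which the two ends would twist until their lobes meet. It mistakenly reasoned that the two amino groups, which in fact push electron density toward C3 and C6 and leave C9 electron-poor, should make C9 the nucleophilic end, and that the imine carbon C6 should be the electrophilic one. A polar closure of that kind was expected to cost less than a purely pericyclic one. Against that, the forecaster argued that a small ring and the loss of the extended conjugation should make the product the costlier side. From such an energy balance it inferred that the saddle point would lie toward the product. The ends were therefore expected to come close before the top is reached. The guessed barrier should reflect the penalty weighed against the polar help.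

I turn to the calculation, geometry first. At the top of the path the reacting atoms form a ring of four, and I find C9-C6 at 2.18 Å at the transition state. The forecast of 2.12 Å for C9-C6 is 0.06 Å shorter than the calculated value and counts as a hit. For scale, the finished ring has C9-C6 at 1.58 Å at the product end of the path.

Next question: how far have the bonds come? One convention is needed: charges are IAO charges and bond orders are Wiberg bond orders in the IAO basis, at B3LYP-D3(BJ)/def2-SVP. The optimised saddle point has C9-C6 with a bond order of 0.48 at the transition state and C9-C3 with a bond order of 1.15. Around nitrogen it has C3-N2 with a bond order of 1.68 and C6-N2 with a bond order of 1.28. On the new bond itself, C9-C6 has covered 47% of the way to its product bond order. As for the course of the closure, the path runs in one stage. Where does the top sit along it? The blind forecast that the transition state would be late does not hold: the saddle point is central.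

Energies remain. Another convention: barriers are counted from the minimum at the reactant end of the path; unless something else is named they are given in electronic energy, in the gas phase, at ωB97M-V/def2-TZVP//B3LYP-D3(BJ)/def2-SVP. Between the two ends I read a reaction energy in electronic energy between the minima at the two ends of the path at ωB97M-V/def2-TZVP//B3LYP-D3(BJ)/def2-SVP in the gas phase that comes to 7.8 kcal/mol. The climb itself comes out as a 41.9 kcal/mol barrier in electronic energy above the minimum at the reactant end of the path at ωB97M-V/def2-TZVP//B3LYP-D3(BJ)/def2-SVP in the gas phase. On that height, the blind forecast of 35.0 kcal/mol for the barrier in electronic energy above the minimum at the reactant end of the path at ωB97M-V/def2-TZVP//B3LYP-D3(BJ)/def2-SVP in the gas phase lies 6.9 kcal/mol under the calculated value.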